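Which bonds have to be made and broken in the step `C[C@@H:4]1[C:8](=[O:3])[CH2:2][CH:6]=[C:9]1c1ccc(Br)cc1>>C/[CH:4]=[C:9](\c1ccc(Br)cc1)[CH:6]=[CH2:2].[C-:8]#[O+:3]`?

The step drawn here, read from left to right, is a cheletropic loss of carbon monoxide from a cyclic ketone to a diene.

Take the breaking bonds to begin with, since they are the plain part of your question. C4-C8 breaks and C2-C8 breaks. These are the two ring bonds of C8, the carbonyl carbon, and with them gone C8 stays attached to O3 alone. As drawn, no bond forms between atoms that were apart in the reactant. What is made is made inside bonds that are already there: C4-C9 rises to a double bond, and C6-C2 rises to a double bond. C8-O3 goes from the double bond of the ketone to the triple bond of the small product. C9-C6, the double bond of the reactant, drops to a single bond.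

Now place those labels on the reactant. Its ring has five members, all carbon, and runs C4, C8, C2, C6, C9 and back to C4. C4 is the stereocentre and bears a methyl group and one hydrogen. C2 is a methylene carbon with two hydrogens. C6 bears one hydrogen. C9 bears the para-bromophenyl group. Neither the methyl group nor the bromophenyl group takes part in any bond change, and no hydrogen passes from one atom to another.

The right-hand side holds two molecules. One is carbon monoxide, built from C8 and O3. The other is the open-chain diene `[CH2:2]=[CH:6]/[C:9](=[CH:4]/C)c1ccc(Br)cc1`, where the ring is gone, C2 is a methylene end, C4 is a chain carbon bearing the methyl group and one hydrogen, and the bromophenyl group stands on C9, inside the diene.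

Both barriers count from the reactant at its lowest located minimum, at B3LYP-D3(BJ)/def2-SVP, with geometries and harmonic frequencies of that level, as an ideal gas at 298.15 K and 1 atm; in this class one molecule passes through the saddle point. A Gibbs free energy of activation adds to the electronic barrier the changes in zero-point energy, thermal enthalpy and, times minus the temperature, entropy. The barrier goes from 53.6 kcal/mol in electronic energy to 50.6 kcal/mol in free energy: by -3.0 kcal/mol. The entropy term alone comes to -0.8 kcal/mol: a single molecule keeps its translation and nearly all its rotation on the way to the saddle point. 383 reactions of the class are counted: their median correction is -3.0 kcal/mol, and four of five run from -3.6 kcal/mol to -2.4 kcal/mol; here it lies inside that range. For a further reaction of the class: its electronic barrier less 3.0 kcal/mol, margin 0.6 kcal/mol: enough in at least four of five counted reactions. For this reaction the median correction gives 50.6 kcal/mol, the computed barrier 50.6 kcal/mol: a gap of 0.0 kcal/mol, inside the margin.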